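`CO[CH2:6][C@H:3]1C[O:8]1`

Bond ledger for this step: C6-H3 forms, C3-H3 breaks, C6-C3 breaks. The whole thing written out is `CO[CH2:6][C@H:3]1C[O:8]1>>C1[O+:8]=[C-:3]1.CO[CH3:6]`.

Reading the reactant `CO[CH2:6][C@H:3]1C[O:8]1`: C3 is a carbon of a three-membered ring that also holds O8 and an unlabelled methylene group. C3 carries H3 and the side chain, which starts at C6 and continues through an oxygen to a methyl group. H3 leaves C3 and ends on C6, the neighbouring atom. Once that happens, the side chain has nothing holding it to the ring, so it departs as `COC`. What remains is `C1[O+:8]=[C-:3]1`, drawn with a negative formal charge on C3 and a positive one on O8, and with C3 left without any substituent outside its ring. In the drawing, C3-O8 rises to a double bond.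

Shape at the saddle point: H3, C3 and C6 make up a three-membered ring of reacting atoms, and C3-O8 is the changing bond that lies outside it.

Questions I want answered for later. How high is the barrier for this step? What is the reaction energy? How far does each number differ from one level to another, when the structures stay those of the geometry's own level?

Convention for the energies: the level is B3LYP-D3(BJ)/def2-SVP in the gas phase and the energies are given in electronic energy, unless something else is named; a barrier is counted from the minimum at the reactant end of the path.

Starting with the geometry's own level, the saddle point comes with a barrier of 85.5 kcal/mol in electronic energy above the minimum at the reactant end of the path at B3LYP-D3(BJ)/def2-SVP in the gas phase. The two end minima are separated by a 56.5 kcal/mol reaction energy in electronic energy between the minima at the two ends of the path at B3LYP-D3(BJ)/def2-SVP in the gas phase.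

Next the same level with the dispersion term taken off, as single points. The result is a barrier of 86.0 kcal/mol in electronic energy above the minimum at the reactant end of the path at B3LYP/def2-SVP//B3LYP-D3(BJ)/def2-SVP in the gas phase. On the term itself: at B3LYP-D3(BJ)/def2-SVP, in electronic energy, the D3(BJ) dispersion term moves the barrier, counted from the minimum at the reactant end of the path, by 0.5 kcal/mol, which counts as about the same. For the reaction energy I note a 56.0 kcal/mol reaction energy in electronic energy between the minima at the two ends of the path at B3LYP/def2-SVP//B3LYP-D3(BJ)/def2-SVP in the gas phase.

Then the second name in my list, again single points on the same set of structures. Here the calculation finds a barrier of 92.7 kcal/mol in electronic energy above the minimum at the reactant end of the path at M06-2X/def2-TZVP//B3LYP-D3(BJ)/def2-SVP in the gas phase. Against the starting level, going from B3LYP-D3(BJ)/def2-SVP to M06-2X/def2-TZVP//B3LYP-D3(BJ)/def2-SVP, in electronic energy in the gas phase, raises the barrier, counted from the minimum at the reactant end of the path, by 7.2 kcal/mol. The end points give a 56.7 kcal/mol reaction energy in electronic energy between the minima at the two ends of the path at M06-2X/def2-TZVP//B3LYP-D3(BJ)/def2-SVP in the gas phase.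

One name remains. Its single points yield a barrier of 92.5 kcal/mol in electronic energy above the minimum at the reactant end of the path at ωB97M-V/def2-TZVP//B3LYP-D3(BJ)/def2-SVP in the gas phase, and alongside it a 54.8 kcal/mol reaction energy in electronic energy between the minima at the two ends of the path at ωB97M-V/def2-TZVP//B3LYP-D3(BJ)/def2-SVP in the gas phase. For the shift, going from B3LYP-D3(BJ)/def2-SVP to ωB97M-V/def2-TZVP//B3LYP-D3(BJ)/def2-SVP, in electronic energy in the gas phase, raises the barrier, counted from the minimum at the reactant end of the path, by 6.9 kcal/mol.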